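Two reactions of one ylide differ in a single group. The dimethoxymethyl member is drawn as `[CH2:5]=[NH+:4][CH2-:2].COC(OC)[C:1]#[C:7]C>>COC(OC)[C:1]1=[C:7](C)[CH2:5][NH:4][CH2:2]1`, the pentafluorophenyl member as `[CH2:5]=[NH+:4][CH2-:2].C[C:7]#[C:1]c1c(F)c(F)c(F)c(F)c1F>>C[C:7]1=[C:1](c2c(F)c(F)c(F)c(F)c2F)[CH2:2][NH:4][CH2:5]1`. The dipole `[CH2:5]=[NH+:4][CH2-:2]` is the same in both, with its two carbon ends C2 and C5 joined through N4. Its partner carries a methyl group on C7 in both members. The one change is the group on C1: a dimethoxymethyl group in `C[C:7]#[C:1]C(OC)OC`, a pentafluorophenyl group in `C[C:7]#[C:1]c1c(F)c(F)c(F)c(F)c1F`. Two bonds form, C5-C7 and C2-C1, so C1 is a reacting atom and the varied group sits directly on it. The triple bond between C7 and C1 drops to a double bond, the double bond between N4 and C5 drops to a single bond, and the product is a five-membered ring that holds N4.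

From the structures one would expect the ylide to be a nucleophilic partner. Its barrier should depend mainly on how well the triple bond could accept electron density. The forecaster reasoned that the dimethoxymethyl group would withdraw only weakly and would offer no conjugation to the triple bond. The forecaster reasoned that the pentafluorophenyl ring would be a strong acceptor in direct conjugation with that bond. The forecaster expected the pentafluorophenyl member to have the lower barrier. The forecaster judged the ylide to be very reactive and expected a moderate margin between the two barriers.

The setting, unless another is named: electronic energy, ωB97M-V/def2-TZVP//B3LYP-D3(BJ)/def2-SVP, the gas phase, with a barrier measured from the complex of the two partners. The blind forecast that the pentafluorophenyl member would have the lower barrier holds: the barrier in electronic energy above the complex of the two partners at ωB97M-V/def2-TZVP//B3LYP-D3(BJ)/def2-SVP in the gas phase for the dimethoxymethyl member, 10.4 kcal/mol, is higher than that for the pentafluorophenyl member, 4.3 kcal/mol. Concerning the size of the gap, the blind forecast of 3.0 kcal/mol for the gap by which the pentafluorophenyl member would lie below the other, both barriers taken in electronic energy above the complex of the two partners at ωB97M-V/def2-TZVP//B3LYP-D3(BJ)/def2-SVP in the gas phase, came out 3.1 kcal/mol too small. In the calculation, the barrier in electronic energy above the complex of the two partners at ωB97M-V/def2-TZVP//B3LYP-D3(BJ)/def2-SVP in the gas phase of the dimethoxymethyl member lies 6.1 kcal/mol above that of the pentafluorophenyl member. Taken at the level of the geometries alone, the calculation gives a barrier for the dimethoxymethyl member of 11.6 kcal/mol in electronic energy above the complex of the two partners at B3LYP-D3(BJ)/def2-SVP in the gas phase. Beside it stands a barrier for the pentafluorophenyl member of 3.1 kcal/mol in electronic energy above the complex of the two partners at B3LYP-D3(BJ)/def2-SVP in the gas phase.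

The varied group stands on C1. The bond to look at next is C2-C1, the one that closes on that atom. C2-C1 at the transition state of the dimethoxymethyl member, 2.50 Å, is shorter than that bond at the transition state of the pentafluorophenyl member, 2.64 Å. At the other end of the dipole lies C5-C7, on the carbon that bears the methyl group in both members. C5-C7 at the transition state of the pentafluorophenyl member, 2.42 Å, is shorter than that bond at the transition state of the dimethoxymethyl member, 2.55 Å. Within each member, the two distances compare as follows. C5-C7 at the transition state of the dimethoxymethyl member, 2.55 Å, is longer than C2-C1, 2.50 Å. C5-C7 at the transition state of the pentafluorophenyl member, 2.42 Å, is shorter than C2-C1, 2.64 Å.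

How far each bond has come is a matter of bond orders. The bond orders are of Wiberg's kind, in the IAO basis, at B3LYP-D3(BJ)/def2-SVP. For the dimethoxymethyl member, C5-C7 and C2-C1 are about equally far along at the transition state of the dimethoxymethyl member. Across the pair, the two members are about the same in the share of its change in bond order that C5-C7 has made and the share of its change in bond order that C2-C1 has made, all at the transition state. Along the path, the transition state is early in both members.

Both paths end in a ring-closed product of their own. The reaction energy in electronic energy between the minima at the two ends of the path at ωB97M-V/def2-TZVP//B3LYP-D3(BJ)/def2-SVP in the gas phase for the dimethoxymethyl member, -79.0 kcal/mol, is higher than that for the pentafluorophenyl member, -83.1 kcal/mol.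

Does the C2-C1 distance at the transition state go along with the barrier here?

In this pair the lower barrier in electronic energy above the complex of the two partners at ωB97M-V/def2-TZVP//B3LYP-D3(BJ)/def2-SVP in the gas phase goes with the longer C2-C1 distance at the transition state.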